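`[CH:6]#[N+:4][NH-:3].CC(C)(C)O/[CH:7]=[CH:5]\C`

The bonds we have to make are C6-C7 and N3-C5, and the reaction we write on the board is `[CH:6]#[N+:4][NH-:3].CC(C)(C)O/[CH:7]=[CH:5]\C>>CC(C)(C)O[C@H:7]1[CH:6]=[N:4][NH:3][C@H:5]1C`. Nothing is drawn as breaking outright. C7-C5 drops to a single bond, and C6-N4 is drawn triple on the left and double on the right. As drawn, from left to right, this step is a 1,3-dipolar cycloaddition of a nitrile imine to an alkene.

Let us take the partners one at a time. In `[CH:6]#[N+:4][NH-:3]` we have a chain of three atoms, C6, N4 and N3. C6 carries one hydrogen, N4 carries the formal positive charge, and N3 carries the formal negative charge and one hydrogen. In `CC(C)(C)O/[CH:7]=[CH:5]\C` the double bond runs between C7 and C5. C7 bears the oxygen of the tert-butoxy group, and C5 bears the methyl group.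

Now we look at the right-hand side, `CC(C)(C)O[C@H:7]1[CH:6]=[N:4][NH:3][C@H:5]1C`. C6 and N3, the two ends of the chain, are now joined to C7 and C5, the two ends of the double bond. Three atoms from one partner and two from the other give a ring of five atoms: C7, C6, N4, N3 and C5. The tert-butoxy group stays on C7, the methyl group stays on C5, and N3 keeps its hydrogen. The right-hand side carries no formal charges.

We need two conventions on the board as we walk along the path. Energies are given in electronic energy at B3LYP-D3(BJ)/def2-SVP in the gas phase and a barrier is counted from the complex of the two partners, unless something else is named. Likewise, the charges are IAO charges and the bond orders are of Wiberg's kind, in the IAO basis.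

Starting from the reactant side, we watch C6-C7 and N3-C5: 1% of the way along the stretch of the path in which the bonds change, the electronic energy at B3LYP-D3(BJ)/def2-SVP in the gas phase lies 9.5 kcal/mol above the complex of the two partners; C6-C7 measures 2.67 Å (bond order 0.06), N3-C5 measures 2.65 Å (0.05).

How high does the path go?

The calculation gives a barrier that comes to 15.5 kcal/mol above the complex of the two partners, in electronic energy at B3LYP-D3(BJ)/def2-SVP in the gas phase. Beside it stands a barrier that comes to 17.2 kcal/mol above the complex of the two partners, in electronic energy at ωB97M-V/def2-TZVP//B3LYP-D3(BJ)/def2-SVP in the gas phase.

Where on the way does the transition state lie?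

The transition state lies at 32% of the stretch of the path in which the bonds change.

And how far have the bond changes come there?

Judged by how far the bond changes have come at the transition state, 26% on average (under 40% early, over 60% late), the transition state is early; the per cent of the stretch says where it lies on the way, which is another measure. In the calculation, the path has a single stage.

Then we turn to C6-C7 and N3-C5 once more: 98% of the way along the stretch of the path in which the bonds change, the electronic energy at B3LYP-D3(BJ)/def2-SVP in the gas phase lies 40.2 kcal/mol below the complex of the two partners; C6-C7 measures 1.61 Å (bond order 0.94), N3-C5 measures 1.66 Å (0.89).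

The path goes on beyond the point at 98% of that stretch: the energy there is still 11.9 kcal/mol above the minimum at the product end of the path. For the whole step we have a reaction energy of -52.1 kcal/mol between the minima at the two ends of the path, in electronic energy at B3LYP-D3(BJ)/def2-SVP in the gas phase.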